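What has to change in `CC(C)OC[C@@:4]1([O:2]C)[N:3]=[N:9]1>>CC(C)OC[C:4][O:2]C.[N:3]#[N:9]`, bond by bond, and what is left at the carbon?

Two bonds break, C4-N3 and C4-N9, and no bond forms. The step drawn here, read from left to right, is a loss of dinitrogen from a diazirine to a carbene.

The reactant `C[O:2][C:4]1(COC(C)C)[N:3]=[N:9]1` holds a three-membered ring of one carbon and two nitrogens, C4, N3 and N9, with a double bond drawn between N3 and N9. Each nitrogen has just two neighbours, C4 and the other nitrogen. Outside the ring, C4 carries two substituents: a methoxy group, bonded through O2, and a methylene carbon whose ether oxygen bears an isopropyl group. That ether oxygen lies two bonds from C4, across the methylene carbon. The two nitrogens end up as one molecule, `[N:3]#[N:9]`, in which N3-N9 is drawn as a triple bond. The other product, `C[O:2][C:4]COC(C)C`, is the carbene: C4 has two neighbours in it, O2 and the methylene carbon, and no formal charge is drawn on it.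

Every barrier is taken from the reactant at its lowest located minimum; every barrier here is an electronic energy at B3LYP-D3(BJ)/def2-SVP; no structure was relaxed in a solvent model: each such model acts on the gas-phase geometries as they are. From a conductor-like polarizable continuum model of acetonitrile to the SMD (solvation model based on density) continuum model of acetonitrile this step's barrier goes from 25.3 kcal/mol to 25.7 kcal/mol: a change of +0.4 kcal/mol. In the class as counted, 105 steps, a median shift of +0.6 kcal/mol is found, and a span of +0.1 kcal/mol to +1.0 kcal/mol for eight of ten; this step, itself counted, lies within that span. With a further step of the class in view, to get the barrier in the SMD model of acetonitrile, add 0.6 kcal/mol to the one in the conductor-like model of acetonitrile, the margin being 0.5 kcal/mol (so far does the span reach from its median); no error of a continuum model is in that margin, only the spread of the shift; the margin of this class is larger than half of its median shift (0.5 kcal/mol against 0.6 kcal/mol): in eight of ten counted steps the barrier shifts the same way, by +0.1 kcal/mol at one end and +1.0 kcal/mol at the other. Carried out on this step, the rule gives 25.3 kcal/mol plus 0.6 kcal/mol, that is 25.9 kcal/mol; the barrier computed in the SMD model of acetonitrile is 25.7 kcal/mol; the two lie 0.2 kcal/mol apart, inside the margin; had nothing been added, 0.4 kcal/mol would lie between the two.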